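In `[H]/N=[C:8](\C)[C:1](=C)/[C:9](N)=[N:3]/N` the atom C1 is the inner carbon of a terminal methylene group and carries two further carbon substituents. One is C8, the carbon of an imine that bears a methyl group and an N-H bond on its nitrogen. The other is C9, an amidrazone carbon that holds an amino group and is drawn with a double bond to N3; N3 in turn carries an amino group of its own. The product `[H]/N=[C:8](\C)[N:3](N)[C:9](N)=[C:1]=C` keeps every one of these groups but joins them differently. The imine carbon has moved from carbon to nitrogen: C1-C8 breaks and C8-N3 forms. In the drawing C9-N3 drops to a single bond and C9-C1 rises to a double bond, so C1 ends as the central atom of an allene with two cumulated double bonds, and N3 ends with three single bonds. The migrating carbon C8 leaves one end of the chain C1, C9, N3 and arrives at the other end. At the saddle point the reacting atoms C8, C1, C9 and N3 form a ring of four atoms.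

The saddle point and the minima on both sides of it were optimised once, and every other level is a single point on those structures. For the energies a convention is needed: the level is B3LYP-D3(BJ)/def2-SVP in the gas phase and the energies are given in electronic energy, unless something else is named; a barrier is counted from the minimum at the reactant end of the path. How high is the climb to the four-atom ring, and where does the allene lie against the reactant? The optimisation yields a 55.6 kcal/mol barrier in electronic energy above the minimum at the reactant end of the path at B3LYP-D3(BJ)/def2-SVP in the gas phase. For the allene product the same treatment gives a 21.9 kcal/mol reaction energy in electronic energy between the minima at the two ends of the path at B3LYP-D3(BJ)/def2-SVP in the gas phase.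

What remains of these two numbers when the dispersion term is left out? The single points then give a 55.5 kcal/mol barrier in electronic energy above the minimum at the reactant end of the path at B3LYP/def2-SVP//B3LYP-D3(BJ)/def2-SVP in the gas phase. The companion value is a 21.9 kcal/mol reaction energy in electronic energy between the minima at the two ends of the path at B3LYP/def2-SVP//B3LYP-D3(BJ)/def2-SVP in the gas phase. As for the correction itself, at B3LYP-D3(BJ)/def2-SVP, in electronic energy, the D3(BJ) dispersion term moves the barrier, counted from the minimum at the reactant end of the path, by 0.2 kcal/mol, which counts as about the same.

What does the level with another functional and another basis set give? Its single points return a 57.8 kcal/mol barrier in electronic energy above the minimum at the reactant end of the path at ωB97M-V/def2-TZVP//B3LYP-D3(BJ)/def2-SVP in the gas phase. For the step as a whole they return a 23.8 kcal/mol reaction energy in electronic energy between the minima at the two ends of the path at ωB97M-V/def2-TZVP//B3LYP-D3(BJ)/def2-SVP in the gas phase. For the barrier, set against B3LYP-D3(BJ)/def2-SVP, ωB97M-V/def2-TZVP//B3LYP-D3(BJ)/def2-SVP raises the barrier, counted from the minimum at the reactant end of the path, by 2.1 kcal/mol, both in electronic energy in the gas phase.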